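Cyclobutyl member: `C[C:6]#[N+:9][C-:8](C1CCC1)[C:2](C)=[O:4]>>C[c:6]1[n:9][c:8](C2CCC2)[c:2](C)[o:4]1`

Methyl member: `C[C:6]#[N+:9][C-:8](C)[C:2](C)=[O:4]>>C[c:6]1[n:9][c:8](C)[c:2](C)[o:4]1`

Read from left to right, both reactions drawn here are of one class: each is a ring closure of a C-acyl nitrile ylide to an oxazole.

Same in both: an open chain in which C6 carries a methyl group and is triple-bonded to N9, N9 is joined to C8, and C8 is joined to the carbonyl carbon C2. C2 carries a second methyl group and is double-bonded to O4. The formal charges are plus on N9 and minus on C8.

The ring closes when O4 bonds to C6: C6-O4 forms, and no bond is drawn as breaking. In the same step, C6-N9 drops from a triple to a double bond, C2-O4 drops to a single bond and C8-C2 rises to a double bond. The drawn product has no formal charges.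

The one change is the group on C8: a cyclobutyl ring, attached through one of its carbons, in the cyclobutyl member, and a methyl group in the methyl member. C8 is bonded to N9 and C2 and lies two bonds from each end of C6-O4. The group therefore sits on an atom whose bond to C2 changes.

Each product is an oxazole, a five-membered ring of one oxygen, one nitrogen and three carbons. Its C6 and C2 carry methyl groups, and its C8 carries the varied group.

No structure is optimised anew for either level: the geometries are those of B3LYP-D3(BJ)/def2-SVP; the numbers compared are electronic energies in the gas phase; no lower barrier is named where the two lie within 1.0 kcal/mol; a barrier means, for both members, the height above the reactant at its lowest located minimum. The cyclobutyl member comes to a barrier of 4.1 kcal/mol at B3LYP-D3(BJ)/def2-SVP, the methyl member to one of 2.1 kcal/mol; the methyl member's is the lower by 2.0 kcal/mol. At ωB97M-V/def2-TZVP one finds a barrier of 2.5 kcal/mol for the cyclobutyl member and of 1.4 kcal/mol for the methyl member: the two lie 1.1 kcal/mol apart, and the methyl member has the lower barrier. The change from B3LYP-D3(BJ)/def2-SVP to ωB97M-V/def2-TZVP moves the cyclobutyl member's barrier by -1.6 kcal/mol and the methyl member's by -0.7 kcal/mol; the gap between the two, counted as the methyl member's barrier less the cyclobutyl member's, changes from -2.0 kcal/mol to -1.1 kcal/mol, by 0.9 kcal/mol. Among 38 counted pairs that 39 reactions of the class form, 0.8 kcal/mol is the median size of a barrier's move and 0.7 kcal/mol that of a gap's; eight of ten gaps move by 1.1 kcal/mol or less; 22 of the pairs have a gap that is called at B3LYP-D3(BJ)/def2-SVP: at ωB97M-V/def2-TZVP the order is kept in 11 of these, turned round in none and too close to call in 11; the count takes in this pair too. As for a further pair of this class, the gap at ωB97M-V/def2-TZVP is estimated as the gap at B3LYP-D3(BJ)/def2-SVP, plus or minus 1.1 kcal/mol in eight cases of ten; against a gap's 0.7 kcal/mol, a barrier's own median move is 0.8 kcal/mol: more, but not twice as much; these numbers are on the change of level alone, not on how true either level is. This pair's gap moves by 0.9 kcal/mol, within the allowance of 1.1 kcal/mol; the order of the two holds, with the methyl member the lower at B3LYP-D3(BJ)/def2-SVP as at ωB97M-V/def2-TZVP.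

How often such an estimate holds was counted on some computed cases of the class; for further cases it may hold less often.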